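Look first at which groups sit on the reacting atoms in `CNC(=O)/[CH:8]=[CH:7]\[CH:6]=[CH:5]/[CH:1]=[CH2:3]>>CNC(=O)[C@@H:8]1[CH2:3][CH:1]=[CH:5][CH:6]=[CH:7]1`. At one end of the chain stands C3, a bare methylene end with two hydrogens and nothing else on it. At the other end stands C8, which carries one hydrogen and a methylamide group, attached through its carbonyl carbon. Between those two ends, C1, C5, C6 and C7 each bear one hydrogen and no other substituent. So the amide group sits directly on one reacting atom, and C7 is the next atom along from it.

What is the molecule on the left? It is an open chain of six carbons, running C3, C1, C5, C6, C7, C8, with the amide group as its tail. You can read three carbon-carbon double bonds in it, C3-C1, C5-C6 and C7-C8, linked by the single bonds C1-C5 and C6-C7. And the molecule on the right? It is a six-membered carbocycle with two double bonds in the ring and the amide group as its one substituent.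

As drawn, from left to right, this step is a 6 pi electrocyclic ring closure.

Which bonds have to change? Take the new bond: C3-C8 forms and joins the two ends of the chain. That is the one bond that forms, and no bond breaks outright. Now walk along the chain. C3-C1 drops to a single bond. C1-C5 rises to a double bond. C5-C6 drops to a single bond. C6-C7 rises to a double bond. C7-C8 drops to a single bond.

Where does that leave the groups? C3 keeps its two hydrogens and is now a ring methylene, bonded to C1 and C8. C8 keeps its hydrogen and its amide group, and its other two neighbours are C3 and C7, so four different groups stand on it and the product is drawn with one configuration there. The new bond thus links a carbon bearing two hydrogens to a carbon bearing the amide group. The amide group itself stays as drawn on both sides, with its carbonyl and its methyl on nitrogen.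

How far a bond has come means the share that it has made of its change in Wiberg bond order between the path's two ends; energies are electronic, at B3LYP-D3(BJ)/def2-SVP, in the gas phase, counted from the minimum at the reactant end of the path. 20.0 kcal/mol is the barrier, -24.4 kcal/mol the reaction energy. The saddle point in numbers: C3-C8 2.34 Å (bond order 0.37). 36%: so far the forming bond has come at the saddle point; over 176 steps of the class, computed alike, the median is 40%, and the middle eight tenths run from 37% to 41%: this step lies at the lower edge of that span, within a point of its end. Up to a reaction energy of -22.7 kcal/mol, their median, these steps make up the more downhill half, with saddle points at a median of 41%; the other half at 39%: 2 points apart, the more downhill half the further along, but step by step the tie is weak (a correlation of -0.43 between reaction energy and progress; short of -0.50): in this class the two halves do not part clearly; this step is of the more downhill half. Three classes computed alike, in the order of their median reaction energies, each with that median and with the median of how far the bonds have come at its saddle points: a 1,3-dipolar cycloaddition of a nitrile imine to a carbonyl group, 54 steps: -42.9 kcal/mol, 26%; this step's class, 176 steps: -22.7 kcal/mol, 40%; a four-electron ring opening of a 1-azetine, 330 steps: -6.0 kcal/mol, 47%. On a next step of this step's class allow for 3 points to either side of the class's median: eight of ten or more of its steps lie within that.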